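The forecaster's first thought on seeing `[CH:7]#[N+:1][NH-:8].N#Cc1cccc([C:2]#[CH:9])c1>>N#Cc1cccc(-[c:2]2[cH:7][n:1][nH:8][cH:9]2)c1` was that a five-membered ring would close across the triple bond of the alkyne.

The step drawn here, read from left to right, is a 1,3-dipolar cycloaddition of a nitrile imine to an alkyne.

Partner A is `[CH:7]#[N+:1][NH-:8]`, which bears N1, C7 and N8, and partner B is `[CH:9]#[C:2]c1cccc(C#N)c1`, which bears C2 and C9.

What does the drawing show? Partner A is a chain of three heavy atoms. C7 carries one hydrogen and is triple-bonded to N1, which bears a formal positive charge. N1 is joined to N8, which carries one hydrogen and a formal negative charge. In partner B a benzene ring carries a cyano group and, meta to it, the alkyne, with C2 on the ring and C9 at the free end with its hydrogen. Two bonds form: C7-C2 and N8-C9. Read along the product ring, the atoms run C2, C7, N1, N8, C9 and back to C2, and that ring has five members. The cyano group appears unchanged on both sides of the arrow, and neither new bond touches the benzene ring.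

How high should the barrier be? The forecaster reasoned that the carbon end of partner A should be the more nucleophilic end. It mistakenly expected the cyano-substituted ring to make C2 a reasonable electrophilic site, whereas such a ring makes the far carbon, C9, the more electrophilic end of the alkyne. It judged the orientation drawn to be somewhat less favourable than the alternative, with a weaker orbital match at the nitrogen end. It concluded that the barrier should be somewhat raised on that account.

How long should the two new bonds be at the transition state? The forecaster argued that the carbon end should lead the bond formation. It expected C7-C2 to be the shorter of the two partial bonds and N8-C9 to be the longer one.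

Where should the saddle point lie on the path? The forecaster reasoned that a step running strongly downhill should have an early transition state. It expected the partial bonds to stay long beside their final lengths, and that too should point to an early saddle point.

Now the height of the barrier. Unless something else is named, an energy here is a free energy (harmonic, 1 M) at ωB97M-V/def2-TZVP on geometries from B3LYP-D3(BJ)/def2-SVP in the gas phase and a barrier is counted from the complex of the two partners. The energy of the saddle point can be split into what each partner pays for its distortion and what the two gain from their interaction. The electronic distortion energy of partner B at B3LYP-D3(BJ)/def2-SVP in the gas phase, 6.9 kcal/mol, is smaller than that of partner A, 10.4 kcal/mol. The pair at the saddle point shows an electronic interaction energy of -11.1 kcal/mol between the two distorted partners at the transition state at B3LYP-D3(BJ)/def2-SVP in the gas phase. Turning to free energy, one set of structures, the saddle point and the minima on both sides as optimised at B3LYP-D3(BJ)/def2-SVP, gives a barrier in free energy (harmonic, 1 M) above the complex of the two partners in the gas phase of 14.5 kcal/mol at B3LYP-D3(BJ)/def2-SVP, 13.4 kcal/mol at B3LYP-D3(BJ)/6-31G(d), 16.6 kcal/mol at M06-2X/def2-TZVP, 14.0 kcal/mol at PBE0-D3(BJ)/def2-TZVP and 15.7 kcal/mol at ωB97M-V/def2-TZVP. The blind forecast of 17.0 kcal/mol for the barrier in free energy (harmonic, 1 M) above the complex of the two partners at ωB97M-V/def2-TZVP//B3LYP-D3(BJ)/def2-SVP in the gas phase lies 1.3 kcal/mol over the calculated value and counts as a hit.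

How long are the new bonds at the saddle point? In the product ring the calculation has C7-C2 at 1.43 Å at the product end of the path and N8-C9 at 1.36 Å. The saddle point has C7-C2 at 2.36 Å at the transition state. The forecast of 2.20 Å for C7-C2 is 0.16 Å shorter than the calculated value. The other new bond shows N8-C9 at 2.34 Å. The forecast of 2.35 Å for N8-C9 is 0.01 Å longer than the calculated value and counts as a hit.

Where on the path does the saddle point lie? By bond order is meant the Wiberg bond order in the IAO basis, by charge the IAO charge, at B3LYP-D3(BJ)/def2-SVP. For the new bonds the optimised structure has a bond order of 0.22 for C7-C2 at the transition state and a bond order of 0.23 for N8-C9. Of the bonds already present, it has a bond order of 1.49 for N1-N8, a bond order of 2.15 for C7-N1 and a bond order of 2.58 for C2-C9. On average the two forming bonds stand at 17% of their change in bond order. At the transition state, N8-C9 and C7-C2 are about equally far along, and the step has a synchronicity of 0.99 at the transition state. The path has a single stage. Across the whole step the calculation gives a -97.0 kcal/mol reaction energy at ωB97M-V/def2-TZVP//B3LYP-D3(BJ)/def2-SVP in the gas phase, in free energy (harmonic, 1 M), between the minima at the two ends of the path. The blind forecast that the transition state would be early holds: the saddle point is early.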